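The first thought on seeing the structures is of what must move in `C/[CH:3]=[CH:2]\C.O=[C:9](O)[OH:6]>>C[CH:3]([C:9](=O)O)[CH:2](C)[OH:6]`. Partner A is `O=[C:9](O)[OH:6]`, which bears O6 and C9, and partner B is `C/[CH:3]=[CH:2]\C`, which bears C2 and C3. In partner A, C9 carries three oxygens: one is double-bonded, and two stand as hydroxyl groups, O6 among them. In partner B, C2 and C3 are the two carbons of the double bond, and each bears one methyl group. Two bonds form, C3-C9 and C2-O6; C9-O6 breaks, and C2-C3 drops to a single bond. The product has a carboxylic acid group on C3 and a hydroxyl group on C2. At the transition state the reacting atoms form a ring of four atoms.

The forecaster judged the electronic match between the partners to be poor. The forecaster reasoned that the pi bond of the alkene would have to twist toward the breaking carbon-oxygen bond. The forecaster judged the acid carbon to be a weak acceptor. The forecaster assumed that the hydroxyl oxygen would be a poor leaving group without protonation. The barrier was expected to stand well above those of typical pericyclic additions. At the saddle point, C3-C9 should be partly formed. C9-O6 should be stretched appreciably beyond its equilibrium value, with O6 swinging toward C2. The forecaster reasoned that bond making and bond breaking would progress together, so the transition state should lie in the middle of the path.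

Unless something else is named, an energy here is an electronic energy at M06-2X/def2-TZVP on geometries from B3LYP-D3(BJ)/def2-SVP in the gas phase, and a barrier is counted from the complex of the two partners. The calculation gives a 62.6 kcal/mol barrier in electronic energy above the complex of the two partners at M06-2X/def2-TZVP//B3LYP-D3(BJ)/def2-SVP in the gas phase. The blind forecast of 62.0 kcal/mol for the barrier in electronic energy above the complex of the two partners at M06-2X/def2-TZVP//B3LYP-D3(BJ)/def2-SVP in the gas phase was 0.6 kcal/mol too low, which counts as a hit. The overall balance of the step is a reaction energy of -10.1 kcal/mol in electronic energy between the minima at the two ends of the path at M06-2X/def2-TZVP//B3LYP-D3(BJ)/def2-SVP in the gas phase.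

The frontier orbitals of the separate partners come next, with the HOMO of partner B at -6.6 eV at B3LYP-D3(BJ)/def2-SVP and the LUMO of partner A at 0.8 eV at B3LYP-D3(BJ)/def2-SVP. The opposite pairing involves the HOMO of partner A at -8.2 eV at B3LYP-D3(BJ)/def2-SVP and the LUMO of partner B at 0.7 eV at B3LYP-D3(BJ)/def2-SVP. The gap from the HOMO of partner B to the LUMO of partner A at B3LYP-D3(BJ)/def2-SVP, 7.4 eV, is smaller than the gap from the HOMO of partner A to the LUMO of partner B at B3LYP-D3(BJ)/def2-SVP, 8.9 eV.

The bond orders are of Wiberg's kind, in the IAO basis and the charges are IAO charges, at B3LYP-D3(BJ)/def2-SVP. Between the partners, partner B has given up 0.30 e of charge at the transition state, and partner A has taken up 0.30 e of charge at the transition state. Atom by atom, C2 carries -0.15 e on C2 at the reactant end of the path and 0.11 e on C2 at the transition state. Its neighbour C3 carries -0.13 e on C3 at the reactant end of the path and -0.20 e on C3 at the transition state. On the acid side, the charges are 0.67 e on C9 at the reactant end of the path and 0.60 e on C9 at the transition state, and then -0.49 e on O6 at the reactant end of the path and -0.56 e on O6 at the transition state.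

For the carbon-carbon bond that forms, the optimised structure shows C3-C9 measuring 1.80 Å. The forecast of 2.05 Å for C3-C9 was 0.25 Å too long. The bond that breaks starts with C9-O6 measuring 1.35 Å at the reactant end of the path, and the optimised structure has C9-O6 measuring 1.59 Å at the transition state. The forecast of 1.92 Å for C9-O6 was 0.33 Å too long. The new bond to oxygen appears with C2-O6 measuring 2.01 Å and C2-O6 measuring 1.44 Å at the product end of the path.

The electronic structure of the same geometry has a C3-C9 bond order of 0.57 at the transition state, a C2-O6 bond order of 0.33 and a C9-O6 bond order of 0.65. The former double bond shows a C2-C3 bond order of 1.24. C3-C9 has covered 60% of the way to its product bond order, while C2-O6 has covered 35% of the way to its product bond order. For the bond that breaks, C9-O6 has covered 38% of the way to its product bond order. The three forming and breaking bonds have made 45% of their change in bond order on average. The blind forecast that the transition state would be central holds: the saddle point is central.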